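`C[C@@H:8]1[CH2:3][C:1](CC#N)=[N:5]1>>C/[CH:8]=[N:5]/[C:1](CC#N)=[CH2:3]`

`COC(=O)[C:1]1=[N:5][C@H:8](C)[CH2:3]1>>COC(=O)[C:1](/[N:5]=[CH:8]/C)=[CH2:3]`

The pair shown is made of two reactions of a single class: from left to right as drawn, a four-electron ring opening of a 1-azetine each time.

One change separates the two structures: the cyanomethyl member carries a cyanomethyl group on C1, where the methoxycarbonyl member carries a methoxycarbonyl group. On the left-hand side of each reaction stands a four-membered ring. Its atoms run C1, N5, C8, C3 and back to C1, with a double bond between C1 and N5. On the right-hand side of each stands an open chain, bonded in the sequence C3, C1, N5, C8. The bond changes are the same in both reactions. C3-C8 breaks, and the ring is gone with it. C3-C1 rises to a double bond, N5-C8 rises to a double bond, and C1-N5 drops to a single bond. The changed group stays attached to C1 on both sides, directly on an atom whose bonds change. In the cyanomethyl member a methylene carbon joins C1 and bears the cyano group; in the methoxycarbonyl member the carbonyl carbon joins C1.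

Only the medium changes; the reaction energies stay electronic and at B3LYP-D3(BJ)/def2-SVP; a reaction energy is, for both members, the difference between the reactant and the product, each at its lowest located minimum, left-hand side subtracted from right-hand side; lower means further towards the negative; at 1.0 kcal/mol or less apart, two reaction energies are too close to call; the same structures, those optimised in the gas phase, are used in both media.

The cyanomethyl member has a reaction energy of -7.5 kcal/mol in the gas phase, the methoxycarbonyl member one of -9.6 kcal/mol, so that the methoxycarbonyl member lies 2.1 kcal/mol lower.

In a conductor-like polarizable continuum model of acetonitrile, -6.6 kcal/mol is computed as the reaction energy of the cyanomethyl member, -7.9 kcal/mol as that of the methoxycarbonyl member, so that the methoxycarbonyl member lies 1.3 kcal/mol lower.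

Run the methoxycarbonyl member's reaction forwards and the cyanomethyl member's backwards, on paper: the energy of that exchange is the methoxycarbonyl member's reaction energy less the cyanomethyl member's.

Putting the conductor-like model of acetonitrile in place of the gas phase shifts the cyanomethyl member's reaction energy by +0.9 kcal/mol and the methoxycarbonyl member's by +1.7 kcal/mol; with its sign, the difference is -2.1 kcal/mol before and -1.3 kcal/mol after the change, 0.8 kcal/mol apart.

From 264 reactions of this class 313 pairs were formed and counted: a pair's difference changes by a median of 0.4 kcal/mol, against 0.9 kcal/mol for a reaction energy alone, both as sizes; in eight pairs out of ten the change is 0.8 kcal/mol or less; a lower member can be named in the gas phase in 232 pairs: in the conductor-like model of acetonitrile the same member is lower in 218, the other in none, and the call is too close in 14; this pair is part of that count.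

For a pair of the class that was not counted, no correction is applied: the difference in the gas phase is taken over in the conductor-like model of acetonitrile, and eight times out of ten that misses by 0.8 kcal/mol or less; the lower member stays the lower in 218 of 232 pairs that can be ranked; for a single reaction energy the median shift is 0.9 kcal/mol, two times the difference's 0.4 kcal/mol or more; whether the continuum model is right in itself, these counts do not say.

In this pair the difference changes by 0.8 kcal/mol, within the rule's 0.8 kcal/mol; in the gas phase as in the conductor-like model of acetonitrile, the lower reaction energy belongs to the methoxycarbonyl member.

How often such an estimate holds was counted on some computed cases of the class; for further cases it may hold less often.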